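`[H]/[N:4]=[C:9](\N)[C:1](=O)[CH2:7]O`

Reading the drawing for what sits at the reacting atoms: C9 carries an amino group and the double-bonded N4, which bears one hydrogen, and next to C9 stands the ketone carbon C1, with the hydroxymethyl carbon C7 on its other side, in `[H]/[N:4]=[C:9](\N)[C:1](=O)[CH2:7]O>>N[C:9]1([CH2:7]O)[NH:4][C:1]1=O`. The steps of one class all share one pattern of changing bonds between the same elements; in this step a carbon-carbon bond forms, a carbon-nitrogen bond forms, a carbon-carbon bond breaks and a carbon-nitrogen double bond becomes a single bond; the members are steps that start from one molecule, taken from a public data set and computed anew. In the steps of one class the same bonds change and the same ones share an atom; the members have at most 10 non-hydrogen atoms.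

The reactant is an open chain of three carbons with C1 in the middle, uncharged and with no ring anywhere. C7 and C9 are both attached to C1 and have no bond to each other, and C1 and N4 are joined only through C9. One molecule goes in and one comes out. On the carbon side, C7-C1 breaks and C7-C9 forms. On the nitrogen side, C1-N4 forms and C9-N4 drops to a single bond. At the saddle point the reacting atoms form a ring of four atoms: C7, C1, N4 and C9. New in the product is a three-membered ring of C9, N4 and C1, in which C9 bears the amino and hydroxymethyl groups, N4 its hydrogen and C1 the carbonyl oxygen.

On geometries from B3LYP-D3(BJ)/def2-SVP throughout: electronic energies in the gas phase, with barriers from the minimum at the reactant end of the path. At B3LYP/def2-SVP this step's barrier is 90.7 kcal/mol, at B3LYP-D3(BJ)/def2-SVP 90.4 kcal/mol: a move by -0.3 kcal/mol. Of its class 101 steps are computed alike: for them that move has a median of -0.6 kcal/mol, and eight of ten lie between -1.7 kcal/mol and 0.0 kcal/mol: this step lies inside that span. The class's median move, -0.6 kcal/mol, is smaller than the allowance, so it is the allowance that counts; take the barrier at B3LYP/def2-SVP of a next step computed alike and add the median of its class; the barrier at B3LYP-D3(BJ)/def2-SVP should lie within 1.1 kcal/mol of that: of the steps counted, eight of ten or more bear that out. This step's own two misses: 0.3 kcal/mol with nothing added, 0.3 kcal/mol with the median added (90.1 kcal/mol against 90.4 kcal/mol); the second is within the allowance. The 101 steps counted include this step.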